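Look at the reactant with me: `CC/[C:5]([CH3:4])=[CH:2]/[CH:9]=[O:7]`. C5 carries an ethyl group and the methyl carbon C4, and a double bond joins C5 to C2. C2 is bonded to C9, and C9 bears the carbonyl oxygen O7. H4 is one of the three hydrogens on C4.

Here is the step as drawn: `CC/[C:5]([CH3:4])=[CH:2]/[CH:9]=[O:7]>>CC[C:5](=[CH2:4])/[CH:2]=[CH:9]\[OH:7]`. What has to change? H4 leaves carbon for oxygen, so the H4-C4 bond breaks and the H4-O7 bond forms. Compare the two drawings and you can read off the rest: C4-C5 rises to a double bond, C5-C2 drops to a single bond, C2-C9 rises to a double bond, and C9-O7 drops to a single bond.

As drawn, from left to right, this step is a [1,5] sigmatropic shift of hydrogen from a methyl group, cis to the carbonyl group, to the oxygen of an enone or enal, giving a dienol.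

How high is the barrier to this shift? Does that number stay put when you change the level of theory or the surrounding medium? And where does the step end up, relative to where it began?

The setting, unless another is named: electronic energy, ωB97M-V/def2-TZVP//B3LYP-D3(BJ)/def2-SVP, the gas phase; a barrier is measured from the reactant at its lowest located minimum.

The calculation places this saddle point at a barrier of 30.2 kcal/mol at ωB97M-V/def2-TZVP//B3LYP-D3(BJ)/def2-SVP in the gas phase, in electronic energy, above the reactant at its lowest located minimum.

What do other levels give for the same saddle point? Keeping the structures of the saddle point and of the minima on both sides as B3LYP-D3(BJ)/def2-SVP gave them, the barrier in electronic energy above the reactant at its lowest located minimum in the gas phase is 27.8 kcal/mol at B3LYP-D3(BJ)/def2-SVP, 31.5 kcal/mol at B3LYP/6-31G(d), 31.1 kcal/mol at B3LYP-D3(BJ)/6-31G(d), 29.9 kcal/mol at M06-2X/def2-TZVP and 30.2 kcal/mol at ωB97M-V/def2-TZVP.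

How far does each one sit from the level that supplied the geometries? With B3LYP-D3(BJ)/def2-SVP as the reference, B3LYP/6-31G(d)//B3LYP-D3(BJ)/def2-SVP gives a barrier, counted from the reactant at its lowest located minimum, that is 3.7 kcal/mol higher, in electronic energy in the gas phase. Next, with B3LYP-D3(BJ)/def2-SVP as the reference, B3LYP-D3(BJ)/6-31G(d)//B3LYP-D3(BJ)/def2-SVP gives a barrier, counted from the reactant at its lowest located minimum, that is 3.3 kcal/mol higher, in electronic energy in the gas phase. Then, with B3LYP-D3(BJ)/def2-SVP as the reference, M06-2X/def2-TZVP//B3LYP-D3(BJ)/def2-SVP gives a barrier, counted from the reactant at its lowest located minimum, that is 2.1 kcal/mol higher, in electronic energy in the gas phase.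

Now, what happens when you surround the molecule with a continuum? At B3LYP-D3(BJ)/def2-SVP, in electronic energy, a conductor-like polarizable continuum model of acetonitrile in place of the gas phase raises the barrier, counted from the reactant at its lowest located minimum, by 1.1 kcal/mol. Turn to the other model of that solvent: at B3LYP-D3(BJ)/def2-SVP, in electronic energy, the SMD (solvation model based on density) continuum model of acetonitrile in place of the gas phase moves the barrier, counted from the reactant at its lowest located minimum, by 1.0 kcal/mol, which counts as about the same. For this molecule in the second solvent, at B3LYP-D3(BJ)/def2-SVP, in electronic energy, a conductor-like polarizable continuum model of toluene in place of the gas phase moves the barrier, counted from the reactant at its lowest located minimum, by 0.6 kcal/mol, which counts as about the same. With that solvent's other model, at B3LYP-D3(BJ)/def2-SVP, in electronic energy, the SMD (solvation model based on density) continuum model of toluene in place of the gas phase moves the barrier, counted from the reactant at its lowest located minimum, by 0.6 kcal/mol, which counts as about the same.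

So where does the step lead?

The step has a reaction energy of 10.4 kcal/mol at B3LYP-D3(BJ)/def2-SVP in the gas phase, in electronic energy, between the minima at the two ends of the path.

The step has a reaction energy of 9.1 kcal/mol at ωB97M-V/def2-TZVP//B3LYP-D3(BJ)/def2-SVP in the gas phase, in electronic energy, between the minima at the two ends of the path.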